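Start with what sits on the reacting atoms. In `N#Cc1ccc([N:5]=[N+:2]=[N-:1])cc1` the azide chain runs N5, N2, N1. N5 carries the benzene ring, and that ring has a cyano group para to N5. N2 in the middle holds the formal positive charge, and N1, the terminal nitrogen with nothing else on it, holds the formal negative charge. In `N#C/[CH:8]=[CH:7]\C#N` the double bond joins C7 and C8. Each of these two carbons carries one hydrogen and one cyano group, and the two cyano groups are drawn cis. So every reacting carbon has a cyano group right next to it, and the cyano group on the benzene ring stands at the opposite ring position from N5.

The whole step as drawn, for my own reference: `N#Cc1ccc([N:5]=[N+:2]=[N-:1])cc1.N#C/[CH:8]=[CH:7]\C#N>>N#Cc1ccc([N:5]2[N:2]=[N:1][C@H:7](C#N)[C@@H:8]2C#N)cc1`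

As drawn, from left to right, this step is a 1,3-dipolar cycloaddition of an azide to an alkene.

Bookkeeping from the drawings: two bonds form, N5-C8 and N1-C7. The new ring has five atoms, three nitrogens and two carbons. In that ring N5-N2 drops to a single bond and C8-C7 drops to a single bond, while N2-N1 is drawn double on both sides. N5 keeps its benzene ring, and C7 and C8 each keep their hydrogen and their cyano group. No hydrogen moves anywhere in the drawing.

Conventions for the path, so I can read these notes later. Bond orders are Wiberg bond orders in the IAO basis and charges are IAO charges. The setting, unless another is named: electronic energy, B3LYP-D3(BJ)/def2-SVP, the gas phase, with a barrier measured from the complex of the two partners. The path runs in one stage.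

The atoms to watch are N5 with C8 and N1 with C7: at 25% of the stretch of the path in which the bonds change, the electronic energy at B3LYP-D3(BJ)/def2-SVP in the gas phase is 16.1 kcal/mol above the complex of the two partners, with N5-C8 at 2.32 Å (bond order 0.14), N1-C7 at 2.35 Å (0.14).

Where does the transition state lie on this stretch? 52% of the stretch of the path in which the bonds change lies before the transition state.

And where does it lie by bond order? The two forming bonds have made 43% of their change in bond order at the transition state, on average: by that measure (under 40% early, over 60% late) it is central; where it lies on the way, in per cent of the stretch, is another measure.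

How high is the barrier? The calculation gives a barrier of 22.1 kcal/mol above the complex of the two partners, in electronic energy at B3LYP-D3(BJ)/def2-SVP in the gas phase, with a barrier of 24.8 kcal/mol above the complex of the two partners, in electronic energy at ωB97M-V/def2-TZVP//B3LYP-D3(BJ)/def2-SVP in the gas phase beside it.

Back to N5-C8 and N1-C7: at 99% of the stretch of the path in which the bonds change, the electronic energy at B3LYP-D3(BJ)/def2-SVP in the gas phase is 0.0 kcal/mol above the complex of the two partners, with N5-C8 at 1.57 Å (bond order 0.88), N1-C7 at 1.55 Å (0.92).

The path goes on beyond the point at 99% of that stretch: the energy there is still 7.4 kcal/mol above the minimum at the product end of the path. The calculation finds a reaction energy of -7.4 kcal/mol between the minima at the two ends of the path, in electronic energy at B3LYP-D3(BJ)/def2-SVP in the gas phase.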